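Start with the drawing: `Cl[C:9]1=[CH:2][CH:4]=[CH:3]C1.O=C/[CH:7]=[CH:5]/c1ccco1>>O=C[C@@H:7]1[C@H:3]2C[C@:9](Cl)([CH:2]=[CH:4]2)[C@H:5]1c1ccco1`. The ring diene carries its chlorine on C9, one end of the diene, and the other end, C3, carries a hydrogen. The alkene has the formyl group on C7 and the furan ring on C5. C9-C5 and C3-C7 form as new bonds, which puts the chlorine and the furan ring on neighbouring carbons of the product. C9-C2, C4-C3 and C5-C7 drop to single bonds, and C2-C4 rises to a double bond.

As drawn, from left to right, this step is a Diels-Alder reaction. The transition state in the calculation is endo, with formyl as the reference group, and its reacting atoms form a ring of six atoms.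

How high should the climb be? The forecaster thought that a single formyl group would activate the alkene only modestly. The forecaster judged that pairing C9 with C5 would be a poor electronic match. It reasoned that both points would push the barrier up somewhat. For the energy released, the forecaster reasoned that two new sigma bonds would replace two pi bonds. It reasoned that the conjugation lost from the alkene would trim that gain slightly.

Now to the numbers. For the convention, what follows is electronic energy at ωB97M-V/def2-TZVP on geometries from B3LYP-D3(BJ)/def2-SVP in the gas phase, with each barrier counted from the separated molecules, wherever nothing else is named. The calculation puts the saddle point at a barrier that comes to 14.8 kcal/mol in electronic energy above the separated molecules at ωB97M-V/def2-TZVP//B3LYP-D3(BJ)/def2-SVP in the gas phase. On the height of the climb, the blind forecast of 15.0 kcal/mol for the barrier in electronic energy above the separated molecules at ωB97M-V/def2-TZVP//B3LYP-D3(BJ)/def2-SVP in the gas phase was 0.2 kcal/mol too high, which counts as a hit.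

That figure treats the atoms as if they stood still. Zero-point energy is the vibrational energy that a molecule keeps even at absolute zero. Bring that term in and the saddle point stands at a barrier that comes to 16.5 kcal/mol in electronic energy with zero-point energy above the separated molecules at ωB97M-V/def2-TZVP//B3LYP-D3(BJ)/def2-SVP in the gas phase. Moving on to enthalpy, the calculation has a barrier that comes to 15.8 kcal/mol in enthalpy above the separated molecules at ωB97M-V/def2-TZVP//B3LYP-D3(BJ)/def2-SVP in the gas phase. Free energy with harmonic modes brings a barrier that comes to 30.4 kcal/mol in free energy (harmonic, 1 atm) above the separated molecules at ωB97M-V/def2-TZVP//B3LYP-D3(BJ)/def2-SVP in the gas phase. The low modes get their own treatment in a barrier that comes to 31.0 kcal/mol in free energy (low modes after Grimme, 1 atm) above the separated molecules at ωB97M-V/def2-TZVP//B3LYP-D3(BJ)/def2-SVP in the gas phase. The standard state is the last switch, and it brings a barrier that comes to 28.5 kcal/mol in free energy (harmonic, 1 M) above the separated molecules at ωB97M-V/def2-TZVP//B3LYP-D3(BJ)/def2-SVP in the gas phase. Its partner with the low-mode treatment is a barrier that comes to 29.1 kcal/mol in free energy (low modes after Grimme, 1 M) above the separated molecules at ωB97M-V/def2-TZVP//B3LYP-D3(BJ)/def2-SVP in the gas phase.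

Then there is the question of where the count starts. Take the complex that the two partners form as the zero, and the same saddle point stands at a barrier that comes to 20.4 kcal/mol in electronic energy above the complex of the two partners at ωB97M-V/def2-TZVP//B3LYP-D3(BJ)/def2-SVP in the gas phase. From that complex, the standard-state figure is a barrier that comes to 24.2 kcal/mol in free energy (harmonic, 1 M) above the complex of the two partners at ωB97M-V/def2-TZVP//B3LYP-D3(BJ)/def2-SVP in the gas phase.

Last comes the product. The path ends with a reaction energy of -19.9 kcal/mol in electronic energy between the minima at the two ends of the path at ωB97M-V/def2-TZVP//B3LYP-D3(BJ)/def2-SVP in the gas phase. The step has a reaction energy of -25.5 kcal/mol in electronic energy between the separate, relaxed molecules of the two sides at ωB97M-V/def2-TZVP//B3LYP-D3(BJ)/def2-SVP in the gas phase. The blind forecast of -22.0 kcal/mol for the reaction energy in electronic energy between the separate, relaxed molecules of the two sides at ωB97M-V/def2-TZVP//B3LYP-D3(BJ)/def2-SVP in the gas phase was 3.5 kcal/mol too high.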